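`Brc1ccc([C@@H:1]2[CH:6]=[CH:5][S:3]2)cc1`

As a bench chemist, I start with the drawings. Both molecules are four-membered rings of C1, C6, C5 and S3, with a double bond between C5 and C6 and a single bond from S3 to C1. In `Brc1ccc([C@@H:1]2[CH:6]=[CH:5][S:3]2)cc1`, C1 carries a 4-bromophenyl group, attached through a ring carbon. In `CC(C)O[C@H:1]1[CH:6]=[CH:5][S:3]1`, C1 carries an isopropoxy group, attached through oxygen. That group is the one change between the two molecules.

The reaction opens the ring. S3-C1 breaks, S3-C5 rises to a double bond, C6-C1 rises to a double bond, and C5-C6 drops to a single bond. The products are the open chains `[S:3]=[CH:5]/[CH:6]=[CH:1]/c1ccc(Br)cc1` and `CC(C)O/[CH:1]=[CH:6]/[CH:5]=[S:3]`. The varied group therefore stands directly on C1, one of the two atoms of the bond that breaks.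

Three questions come straight from that drawing. What does swapping the group on C1 do to the barrier? How far has S3-C1 gone at the transition state in each member? Where does each ring opening end up?

Barriers come first, and they need a common footing: the level is ωB97M-V/def2-TZVP//B3LYP-D3(BJ)/def2-SVP in the gas phase and the energies are given in electronic energy, unless something else is named; a barrier is counted from the reactant at its lowest located minimum. With the group swapped, going from the 4-bromophenyl member to the isopropoxy member lowers the barrier in electronic energy above the reactant at its lowest located minimum at ωB97M-V/def2-TZVP//B3LYP-D3(BJ)/def2-SVP in the gas phase by 10.4 kcal/mol, from 22.3 kcal/mol to 11.9 kcal/mol.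

Now for the transition states. The bond to ask about is S3-C1, the one attached directly to the carbon bearing the group. By bond order is meant the Wiberg bond order in the IAO basis, at B3LYP-D3(BJ)/def2-SVP. For this bond, the two members are about the same in the S3-C1 distance and the share of its change in bond order that S3-C1 has made, all at the transition state. As for the position of the saddle point along the path, the transition state is central in both members.

Next comes the end of the step. Each chain carries S3 doubly bonded to C5 and C1 doubly bonded to C6, with the varied group still on C1. On the computed energies, the reaction energy in electronic energy between the separate, relaxed molecules of the two sides at ωB97M-V/def2-TZVP//B3LYP-D3(BJ)/def2-SVP in the gas phase for the 4-bromophenyl member, -6.7 kcal/mol, is higher than that for the isopropoxy member, -11.2 kcal/mol.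

One more look at the barriers, using the method that supplied the geometries: the barrier in electronic energy above the reactant at its lowest located minimum at B3LYP-D3(BJ)/def2-SVP in the gas phase for the isopropoxy member, 6.6 kcal/mol, is lower than that for the 4-bromophenyl member, 14.5 kcal/mol.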